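Two features of the drawn structures frame this case. In methyl azide, `C[N:1]=[N+:9]=[N-:4]`, the methyl group is bonded to N1, N9 stands in the middle of the nitrogen chain, and N4 is the free terminal nitrogen. The alkene partner, `COC(=O)O[CH:7]=[CH2:8]`, has two distinct carbons: C7 carries a hydrogen and the oxygen of the methyl carbonate group, and C8 is a plain methylene end. Either end of the azide can meet either end of the alkene, and two pairings close a ring.

One pairing, drawn as `C[N:1]=[N+:9]=[N-:4].COC(=O)O[CH:7]=[CH2:8]>>COC(=O)O[C@H:7]1[N:1](C)[N:9]=[N:4][CH2:8]1`, forms N1-C7 and N4-C8. This is the path named substituted carbon at substituted nitrogen, and its product is `COC(=O)O[C@@H]1CN=NN1C`, in which the methyl-bearing nitrogen is attached to the carbon that holds the carbonate. The other pairing, `C[N:1]=[N+:9]=[N-:4].COC(=O)O[CH:7]=[CH2:8]>>COC(=O)O[C@H:7]1[N:4]=[N:9][N:1](C)[CH2:8]1`, forms N1-C8 and N4-C7. This is the substituted carbon at terminal nitrogen path, and its product is `COC(=O)O[C@@H]1CN(C)N=N1`, in which the terminal nitrogen is attached to that carbon. Each product is a five-membered ring of three nitrogens and two carbons. The two paths make the same number of new bonds and differ in which nitrogen meets which carbon.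

A reader of the structures alone would look at the polarization of each partner. The forecaster reasoned that the oxygen on C7 would make this alkene electron-rich, with C8 as its nucleophilic end and C7 as its electrophilic end. The forecaster thought that the azide would be polarized too, with N4 as its electrophilic end. It reasoned that C8 should pair with N4 and that C7 should bond to N1. The forecaster argued that the opposite pairing would run against both polarizations. The forecaster judged that this mismatch should outweigh any cost of having the methyl group next to the carbonate group. The forecaster expected that the substituted carbon at substituted nitrogen path would have the lower barrier, by a clear gap.

The level is ωB97M-V/def2-TZVP//B3LYP-D3(BJ)/def2-SVP in the gas phase, the energies are given in electronic energy and a barrier is counted from the separated molecules, unless something else is named. The blind forecast that the substituted carbon at substituted nitrogen path would have the lower barrier holds: the barrier in electronic energy above the separated molecules at ωB97M-V/def2-TZVP//B3LYP-D3(BJ)/def2-SVP in the gas phase on the substituted carbon at terminal nitrogen path, 20.8 kcal/mol, is higher than that on the substituted carbon at substituted nitrogen path, 18.7 kcal/mol. On the size of the separation, the blind forecast of 3.0 kcal/mol for the gap by which the substituted carbon at substituted nitrogen path would lie below the other, both barriers taken in electronic energy above the separated molecules at ωB97M-V/def2-TZVP//B3LYP-D3(BJ)/def2-SVP in the gas phase, came out 0.9 kcal/mol too large, which counts as a hit. Stated as a difference between the two transition states, the barrier in electronic energy above the separated molecules at ωB97M-V/def2-TZVP//B3LYP-D3(BJ)/def2-SVP in the gas phase of the substituted carbon at terminal nitrogen path lies 2.1 kcal/mol above that of the substituted carbon at substituted nitrogen path. The substituted carbon at substituted nitrogen path is favoured over the substituted carbon at terminal nitrogen path, of the paths computed.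

What separates the two transition states? Each has the reacting atoms in a ring of five atoms. As a convention for this comparison, the bond orders are of Wiberg's kind, in the IAO basis and the charges are IAO charges, at B3LYP-D3(BJ)/def2-SVP. Both paths show N1-N9, N9-N4 and the bond between C7 and C8 going down in computed order from one end of the path to the other. The transition state is early in both paths. The two paths are about the same in the mean share of their change in bond order that the two forming bonds have made and the charge on N4, all at the transition state.

The balance between the two forming bonds is a separate matter: the synchronicity at the transition state of the substituted carbon at terminal nitrogen path, 0.97, is larger than that at the transition state of the substituted carbon at substituted nitrogen path, 0.89. Within that structure, N1-C8 and N4-C7 are about equally far along at the transition state of the substituted carbon at terminal nitrogen path.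

Charges give a further comparison. For the methyl-bearing nitrogen, the charge on N1 at the transition state of the substituted carbon at substituted nitrogen path, -0.21 e, is more negative than that at the transition state of the substituted carbon at terminal nitrogen path, -0.18 e. One saddle point shows C7 with a charge of 0.08 e at the transition state of the substituted carbon at substituted nitrogen path and C8 with a charge of -0.32 e. The other shows C7 with a charge of 0.03 e at the transition state of the substituted carbon at terminal nitrogen path and C8 with a charge of -0.28 e.

Beyond the saddle points lie the two ring products. For these, the reaction energy in electronic energy between the separate, relaxed molecules of the two sides at ωB97M-V/def2-TZVP//B3LYP-D3(BJ)/def2-SVP in the gas phase on the substituted carbon at terminal nitrogen path, -31.6 kcal/mol, is higher than that on the substituted carbon at substituted nitrogen path, -36.3 kcal/mol. For the method behind the geometries, the barrier in electronic energy above the separated molecules at B3LYP-D3(BJ)/def2-SVP in the gas phase on the substituted carbon at terminal nitrogen path, 14.6 kcal/mol, is higher than that on the substituted carbon at substituted nitrogen path, 12.4 kcal/mol.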